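Let us put the one change on the board: the 4-fluorophenyl group of `Fc1ccc([C@H]2C=CS2)cc1` gives way to the 4-cyanophenyl group of `N#Cc1ccc([C@H]2C=CS2)cc1`, and every other atom stays as it is. Both molecules contain a ring of four atoms, with one sulfur and one carbon-carbon double bond. Here is the reaction as drawn for the 4-fluorophenyl member: `Fc1ccc([C@H:2]2[CH:8]=[CH:6][S:9]2)cc1>>Fc1ccc(/[CH:2]=[CH:8]/[CH:6]=[S:9])cc1`. We read the step off the drawing. S9-C2 breaks and the ring opens. S9-C6 rises to a double bond, C8-C2 rises to a double bond, and C6-C8 drops to a single bond. The same drawing serves for the 4-cyanophenyl member.

Now, where is the change? The aryl ring is bonded to C2, an atom that loses a bond. The fluorine or the cyano group stands on the aryl carbon opposite that attachment, further off from the reacting atoms. What does this swap do to the barrier? What does it do to the breaking bond, to the charge on S9, and to the energy at the end of the step?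

A word on our energies: unless the sentence names something else, read every energy as electronic energy at ωB97M-V/def2-TZVP on geometries from B3LYP-D3(BJ)/def2-SVP in the gas phase and every barrier as measured from the reactant at its lowest located minimum. In the calculation, going from the 4-fluorophenyl member to the 4-cyanophenyl member raises the barrier in electronic energy above the reactant at its lowest located minimum at ωB97M-V/def2-TZVP//B3LYP-D3(BJ)/def2-SVP in the gas phase by 2.0 kcal/mol, from 21.6 kcal/mol to 23.6 kcal/mol.

Next we look at the two transition states, and for these, the bond orders are of Wiberg's kind, in the IAO basis and the charges are IAO charges, at B3LYP-D3(BJ)/def2-SVP. We begin with S9-C2, the one drawn bond that breaks, whose carbon end carries the aryl ring. The two members are about the same in the S9-C2 distance and the charge on C2, all at the transition state. That leaves the sulfur end of the same bond. The charge on S9 at the transition state of the 4-fluorophenyl member, -0.09 e, is more negative than that at the transition state of the 4-cyanophenyl member, -0.06 e. Where do the two saddle points stand along the path? The transition state is central in both members.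

Then we go on to the open-chain products, with their new carbon-sulfur double bond. Where does each member end up? The reaction energy in electronic energy between the reactant and the product, each at its lowest located minimum at ωB97M-V/def2-TZVP//B3LYP-D3(BJ)/def2-SVP in the gas phase for the 4-cyanophenyl member, -6.0 kcal/mol, is higher than that for the 4-fluorophenyl member, -7.1 kcal/mol.

Finally we return to the two barriers, where the barrier in electronic energy above the reactant at its lowest located minimum at B3LYP-D3(BJ)/def2-SVP in the gas phase for the 4-fluorophenyl member, 14.0 kcal/mol, is lower than that for the 4-cyanophenyl member, 15.8 kcal/mol.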